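Question: in the reaction `CC(C)(C)[NH2+:8][BH3-:9].C[CH:7]=[O:1]>>CC(C)(C)[NH:8][BH2:9].C[CH2:7][OH:1]`, which bonds are made and broken, and how high is the barrier of the step?

H8-O1 and H9-C7 have to be made, and H8-N8 and B9-H9 have to be broken. As drawn, from left to right, this step is a transfer of two hydrogens from an amine borane to a carbonyl group.

The partner that gives up both hydrogens is `[BH3-:9][NH2+:8]C(C)(C)C`, tert-butylamine borane. Its N8 bears the tert-butyl group, H8, one further hydrogen and B9, and carries the formal positive charge. B9 bears N8, H9 and two further hydrogens, and carries the formal negative charge. N8 and B9 are bonded to each other, so H8 and H9 stand on neighbouring atoms. The partner that takes them up is `C[CH:7]=[O:1]`, acetaldehyde, a neutral molecule. Its C7 bears a methyl group, one hydrogen and O1, joined by a double bond, and O1 has no further bond. H9 is the hydrogen on boron and goes to the carbonyl carbon C7; H8 is the hydrogen on nitrogen and goes to the carbonyl oxygen O1. C7-O1 drops to a single bond.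

The products are `C[CH2:7][OH:1]`, ethanol, and `[BH2:9][NH:8]C(C)(C)C`, an uncharged molecule in which N8 and B9 are still joined. New in ethanol are H9-C7 and H8-O1, so that C7 now bears two hydrogens beside the methyl group and O1 bears a hydrogen. In the other product N8 now bears one hydrogen beside the tert-butyl group, B9 bears two hydrogens, and neither atom carries a formal charge. The tert-butyl group and the methyl group keep all their own bonds as drawn.

The geometries come from B3LYP-D3(BJ)/def2-SVP; the barriers, electronic energies in the gas phase, count from the complex of the two partners. The two molecules first bind to a complex that lies 13.1 kcal/mol below them at B3LYP-D3(BJ)/def2-SVP; the saddle point lies above that complex and 2.0 kcal/mol below the separated molecules: hence the barriers here count from the complex. Keep basis-set superposition in mind: with a double-zeta basis, partners that sit close use each other's basis functions, so the complex and the saddle point both come out a few kcal/mol too low relative to the separated molecules. 11.1 kcal/mol at B3LYP-D3(BJ)/def2-SVP, 12.1 kcal/mol at B3LYP-D3(BJ)/def2-TZVP: this step's barrier moves by +1.0 kcal/mol between the two. The 155 steps of its class computed alike show +1.4 kcal/mol in the median for that change, eight of ten between +0.7 kcal/mol and +1.9 kcal/mol: this step lies inside that span. In eight of ten or more of these steps the class's median, added to the barrier at B3LYP-D3(BJ)/def2-SVP, gave the barrier at B3LYP-D3(BJ)/def2-TZVP to within 0.7 kcal/mol: on a next step of the class computed alike allow for that much. For this step the sum is 12.5 kcal/mol and the barrier at B3LYP-D3(BJ)/def2-TZVP 12.1 kcal/mol: 0.4 kcal/mol apart, within the allowance; without the median added the miss is 1.0 kcal/mol; this step is itself among the 155 steps counted.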